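On seeing `C([C@@H]1C[C@]1(c1ccsc1)C(N(CC=C)C[CH:2]=[CH2:7])=O)N.[O-:1][N+:3]#[C:8]c1ccc(cc1)F>>O=C(N(CC=C)C[C@H:2]1[CH2:7][C:8](=[N:3][O:1]1)c1ccc(F)cc1)[C@]1(C[C@H]1CN)c1ccsc1`, the forecaster thought that the new bonds would form in a single step at unequal rates.

Read left to right, the step is a cycloaddition of a nitrile oxide to a terminal alkene.

What is drawn on each side? The left side holds the substrate, whose amide nitrogen carries two allyl arms, and the fluorophenyl nitrile oxide. In the product C7 is bonded to C8 and C2 to O1, and these four atoms share a new ring with N3. The second allyl arm, the thiophene ring and the aminomethyl group on the cyclopropane ring are drawn unchanged.

How far apart should the reacting atoms stand at the transition state? The forecaster reasoned that C7-C8 would be the shorter contact. The forecaster argued that the terminal carbon would be open and that the carbon end of the dipole would overlap well with the alkene. The forecaster judged that C2-O1 would be the longer contact because the oxygen end would approach the more substituted carbon.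

How high should the barrier be? The forecaster assumed that the alkene would gain little electronic help from its alkyl-type group and from the amide nitrogen one carbon away. The forecaster reasoned that bending the linear dipole and distorting the alkene would make up the intrinsic cost. It thought that nitrile oxides would be reactive dipoles, and that this would hold the cost down. The forecaster expected contact between the aryl ring and the large substrate in the gas phase to pull the barrier down, but it judged that this contact would fall short of the distortion cost, and that the barrier would stay positive.

What does the calculation say? A neural network potential named OrbMol v2 yielded structures and energies. The potential aims to copy ωB97M-V with def2-TZVPD. A small network trained on related steps at the potential's target DFT level corrected geometries and energies alike. Barriers are counted from the separated molecules, as gas-phase electronic energy.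

How high is the climb? The reactants face a 10.5 kcal/mol barrier. The blind guess of 9.0 kcal/mol for the barrier came out 1.5 kcal/mol too low. The barrier comes from a single initial conformer.

And the step as a whole? It comes with a -54.2 kcal/mol reaction energy, between the separate, relaxed molecules of both sides.

How much of each bond is present at the saddle point? Here charges and Wiberg bond orders stem from GFN2-xTB. The calculation gives a bond order of 0.26 for C7-C8 at the transition state and a bond order of 0.18 for C2-O1. The same structure has a bond order of 1.70 for C7-C2, a bond order of 2.07 for C8-N3 and a bond order of 1.38 for N3-O1.

Where does the charge go? The substrate has given up electron density at the saddle point, and the fluorophenyl nitrile oxide has taken up electron density at the saddle point.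

What do the new bonds measure once formed? The product has a C7-C8 separation of 1.51 Å at the end of the path and a C2-O1 distance of 1.45 Å at the end of the path.

And at the transition state? The optimised structure shows C7-C8 of length 2.19 Å in the transition structure. The forecast of 2.25 Å for C7-C8 lay 0.06 Å too long. The carbon-oxygen contact comes in at a C2-O1 distance of 2.31 Å at the transition state. The forecast of 2.40 Å for C2-O1 proved 0.09 Å too long.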